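`CC[C:9]1=[C:3](c2ccccc2)[O:4][C:10](=[O:6])[C:2]1=[O:1]`

An ethyl group sits on C9 and a phenyl group on C3, and these two carbons share the double bond of the five-membered ring of the reactant. The step as drawn is `CC[C:9]1=[C:3](c2ccccc2)[O:4][C:10](=[O:6])[C:2]1=[O:1]>>CC[C:9]([C:3](c1ccccc1)=[O:4])=[C:2]=[O:1].[C-:10]#[O+:6]`. The step drawn here, read from left to right, is a loss of carbon monoxide from a furan-2,3-dione to an alpha-oxoketene. The remaining ring atoms are O4, C10 and C2: C10 carries O6 as a carbonyl oxygen, C2 carries O1 in the same way, and C10 and C2 are bonded to each other. None of the five ring atoms bears a hydrogen. Two bonds break, O4-C10 and C10-C2, and these are the two ring bonds of C10. That carbon leaves with O6 as carbon monoxide, and C10-O6 rises from a double to a triple bond. At the other end of the opened chain, O4-C3 rises to a double bond, and O4 becomes the ketone oxygen on the carbon that bears the phenyl group. C9-C3 drops to a single bond. C2-C9 rises to a double bond, and C2 becomes the central carbon of the ketene, bonded to C9 and O1 alone. In the alpha-oxoketene, C9 is bonded to the ethyl group, to C3 and to C2. Apart from the phenyl group, the product holds no ring. Every barrier is taken from the reactant at its lowest located minimum; nothing was optimised in a solvent model: the gas-phase geometries are kept, and the energy in such a model is computed on them as they are; the barriers told here are electronic energies, all at B3LYP-D3(BJ)/def2-SVP. From a conductor-like polarizable continuum model of acetonitrile to the SMD (solvation model based on density) continuum model of acetonitrile this step's barrier goes from 38.5 kcal/mol to 39.9 kcal/mol: a change of +1.4 kcal/mol. Taking the 368 counted steps of the class together, the shifts centre on a median of +1.2 kcal/mol, with eight of ten inside +0.9 kcal/mol to +1.5 kcal/mol; this step belongs to those counted and lies within that span. Turning to a further step of this class, the class's rule gives that step's barrier in the SMD model of acetonitrile as the one in the conductor-like model of acetonitrile plus 1.2 kcal/mol, in most cases within 0.3 kcal/mol, the span's greatest distance from the median; the margin is as wide as the shift scatters in the class and says nothing of a model's accuracy. Worked through for this step, 38.5 kcal/mol plus 1.2 kcal/mol equals 39.7 kcal/mol; computed in the SMD model of acetonitrile, the barrier is 39.9 kcal/mol; the two lie 0.2 kcal/mol apart, inside the margin; without the 1.2 kcal/mol of the rule the gap is 1.4 kcal/mol.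

How often such an estimate holds was counted on some computed cases of the class; for further cases it may hold less often.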